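What does swapping an acetoxymethyl group for a 3-fluorophenyl group do to the barrier of this azide and alkyne ring closure?

Good question, and we should start from the drawings. The first reaction is `C[N:4]=[N+:1]=[N-:8].CC(=O)OCC[C:9]#[CH:2]>>CC(=O)OCC[c:9]1[n:8][n:1][n:4](C)[cH:2]1`, and the second is `C[N:4]=[N+:1]=[N-:8].Fc1cccc(C[C:9]#[CH:2])c1>>C[n:4]1[n:1][n:8][c:9](Cc2cccc(F)c2)[cH:2]1`. Both use the same azide, `C[N:4]=[N+:1]=[N-:8]`. In each reaction two bonds form, N4-C2 and N8-C9. The products, `CC(=O)OCC[c:9]1[cH:2][n:4](C)[n:1][n:8]1` and `C[n:4]1[cH:2][c:9](Cc2cccc(F)c2)[n:8][n:1]1`, each hold a ring of five atoms, built from the three nitrogens N4, N1 and N8 and the two alkyne carbons C2 and C9.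

Now find the change. C2 is the alkyne end that carries hydrogen, and C9 carries the side chain. That chain begins with a methylene group bonded to C9, and the varied group hangs on this methylene. The varied group therefore stands on no atom that gains a bond, but on a neighbour of one: the methylene lies between it and C9.

Two things are open at this point. Does the barrier respond to a change placed there? And how far has each new bond come at the transition state?

Take the barrier to begin with. Throughout, energies are given in electronic energy at ωB97M-V/def2-TZVP//B3LYP-D3(BJ)/def2-SVP in the gas phase and a barrier is counted from the complex of the two partners, unless something else is named. In the calculation, going from the acetoxymethyl member to the 3-fluorophenyl member lowers the barrier in electronic energy above the complex of the two partners at ωB97M-V/def2-TZVP//B3LYP-D3(BJ)/def2-SVP in the gas phase by 1.3 kcal/mol, from 24.2 kcal/mol to 22.9 kcal/mol.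

Next, look at each transition state. The side chain stands on C9, and the bond to ask about is N8-C9, with N4-C2 at the other alkyne carbon as its companion. For progress and charges, bond orders are Wiberg bond orders in the IAO basis and charges are IAO charges, at B3LYP-D3(BJ)/def2-SVP. At the transition state of the acetoxymethyl member, N4-C2 and N8-C9 are about equally far along, and at the transition state of the 3-fluorophenyl member, N4-C2 and N8-C9 are about equally far along. Placing the two members side by side, the two members are about the same in the share of its change in bond order that N4-C2 has made, the share of its change in bond order that N8-C9 has made, the charge on N4, the charge on N8, the charge on C2 and the charge on C9, all at the transition state. As for the position on the path, the transition state is early in both members.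

Where does the step end? The reaction energy in electronic energy between the minima at the two ends of the path at ωB97M-V/def2-TZVP//B3LYP-D3(BJ)/def2-SVP in the gas phase for the 3-fluorophenyl member, -73.2 kcal/mol, is lower than that for the acetoxymethyl member, -69.8 kcal/mol.

One last question remains: how far does the barrier effect hang on the level? The calculation also gives a 21.1 kcal/mol barrier in electronic energy above the complex of the two partners at B3LYP-D3(BJ)/def2-SVP in the gas phase for the acetoxymethyl member, beside an 18.8 kcal/mol barrier in electronic energy above the complex of the two partners at B3LYP-D3(BJ)/def2-SVP in the gas phase for the 3-fluorophenyl member.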